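At the reactant end of the path, before any bond has started to change, two separate molecules are present, and the reaction as drawn is `O=c1o[cH:2][cH:6][cH:3][cH:4]1.CC(=O)/[CH:7]=[CH:1]/C(F)(F)F>>CC(=O)[C@H:7]1[C@@H:4]2C(=O)O[C@@H:2]([CH:6]=[CH:3]2)[C@@H:1]1C(F)(F)F`. The step drawn here, read from left to right, is a Diels-Alder reaction of a 2-pyrone with an alkene. The lactone `O=c1o[cH:2][cH:6][cH:3][cH:4]1` is a six-membered ring of five carbons and one oxygen. Going round from the ring oxygen, the atoms run C2, C6, C3, C4 and then the carbonyl carbon, which closes the ring back to that oxygen. The ring is drawn with double bonds at C2-C6 and C3-C4 and a single bond at C3-C6, and these four carbons make up the diene part. Each of them carries one hydrogen. C2 is bonded to the ring oxygen, and C4 is bonded to the carbonyl carbon of the lactone. The alkene `CC(=O)/[CH:7]=[CH:1]/C(F)(F)F` has one double bond, C7-C1, and each of its two carbons carries one hydrogen and one group. C7 bears an acetyl group, and C1 bears a trifluoromethyl group.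

The new connections join the two ends of the diene part to the two alkene carbons. C4-C7 forms, linking the carbon next to the lactone carbonyl to the carbon that bears the acetyl group. C2-C1 forms, linking the carbon next to the ring oxygen to the carbon that bears the trifluoromethyl group. Two bonds form in this step, and no bond breaks outright. The other changes lie in bonds already present. C7-C1 drops to a single bond. C6-C2 and C4-C3 each drop to a single bond, and C3-C6 rises to a double bond, so the one remaining ring alkene lies between the two inner carbons of the former diene part. In the product, the atoms C2, C6, C3, C4, C7 and C1 make up a new six-membered ring. The lactone link from C4 through the carbonyl carbon and the ring oxygen to C2 is kept as a bridge, so the product is bicyclic. C2 and C4 are its bridgeheads, joined by the lactone unit, by the two carbons C6 and C3, and by the two carbons C7 and C1. The acetyl group stays on C7 and the trifluoromethyl group stays on C1, and a configuration is drawn at each of C7, C4, C2 and C1.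

Counted from the complex of the two partners, the energies are electronic, at B3LYP-D3(BJ)/def2-SVP in the gas phase; how far a bond has come is measured by the share made of its change in Wiberg bond order from end to end of the path. 21.5 kcal/mol up to the saddle point, -16.8 kcal/mol from end to end of the path. The saddle point has C4-C7 at 2.34 Å (bond order 0.31) and C2-C1 at 2.09 Å (bond order 0.44). 40%: so far, on the mean, the two forming bonds have come at the saddle point; over 181 steps of the class, computed alike, the median is 40%, and the middle eight tenths run from 37% to 43%: this step lies inside that span. These steps split at their median reaction energy, -14.4 kcal/mol: the more downhill half has its saddle points at a median of 40%, the other half at 41%: within a point of each other: in this class the two halves do not part; this step is of the more downhill half. Its class beside two others computed alike, in the order of their median reaction energies; each gives that median and the median of how far the bonds have come at the saddle points: a 1,5-electrocyclisation of a C-vinyl azomethine ylide, 104 steps: -41.0 kcal/mol, 31%; this step's class, 181 steps: -14.4 kcal/mol, 40%; a Cope rearrangement, 509 steps: -2.0 kcal/mol, 49%. On a next step of this step's class allow for 3 points to either side of the class's median: eight of ten or more of its steps lie within that. On the same geometries the more reliable ωB97M-V/def2-TZVP gives this step a reaction energy of -24.0 kcal/mol. At ωB97M-V/def2-TZVP the median reaction energy for this step's class would be about -21 kcal/mol in place of -14.4 kcal/mol.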